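`C[c:6]1[cH:9][cH:1]c(=O)o[cH:2]1.c1ccc([C:4]#[CH:7])nc1>>C[C:6]1=[CH:9][C@H:1]2C(=O)O[C@@H:2]1[CH:7]=[C:4]2c1ccccn1`

`C[c:6]1[cH:9][cH:1]c(=O)o[cH:2]1.FC(F)(F)[C:4]#[CH:7]>>C[C:6]1=[CH:9][C@@H:1]2C(=O)O[C@H:2]1[CH:7]=[C:4]2C(F)(F)F`

Each of the two reactions drawn here, read from left to right, is a Diels-Alder reaction of a 2-pyrone with an alkyne.

Both reactions use the same pyrone, a six-membered ring of five carbons and one oxygen, with an ester built into it: a carbonyl carbon bonded to the ring oxygen. A methyl group sits on C6. C1 stands next to the carbonyl carbon and C2 next to the ring oxygen, and these two atoms are the ends of the diene, which runs C1, C9, C6, C2. The partner in each case is a terminal alkyne, with C4 triple-bonded to C7 and one hydrogen on C7.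

In both reactions two bonds form, C1-C4 and C2-C7, and no bond breaks as drawn. C4-C7 drops to a double bond, C1-C9 and C6-C2 each drop to a single bond, and C9-C6 rises to a double bond.

The one group that changes sits on C4. In the 2-pyridyl member it is a pyridine ring, joined through the carbon next to its nitrogen; in the trifluoromethyl member it is a carbon bearing three fluorines. In both members the group is attached directly to a reacting atom, the one that bonds to C1.

Each product is a bridged bicyclic lactone with C1 and C2 as bridgeheads. Three two-atom bridges link them: the ester, C9 and C6 with the methyl group, and C4 and C7 with the changed group on C4.

The two barriers have one kind of zero: the separated molecules; one set of geometries, from the gas phase, serves both media; the kind of energy and the level stay the same throughout: electronic energy, at B3LYP-D3(BJ)/def2-SVP; two barriers that lie 1.0 kcal/mol or less apart count as too close to call.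

The barriers in the gas phase are 15.3 kcal/mol for the 2-pyridyl member and 15.5 kcal/mol for the trifluoromethyl member; with 0.2 kcal/mol between the two, the barriers are too close to call.

In a conductor-like polarizable continuum model of acetonitrile the calculation gives 16.8 kcal/mol for the 2-pyridyl member and 15.5 kcal/mol for the trifluoromethyl member; the gap is 1.3 kcal/mol, and the lower barrier is the trifluoromethyl member's.

Set against the gas phase, the conductor-like model of acetonitrile moves the 2-pyridyl member's barrier by +1.5 kcal/mol and the trifluoromethyl member's by 0.0 kcal/mol; taken as the trifluoromethyl member's barrier less the 2-pyridyl member's, the gap is +0.2 kcal/mol in the gas phase and -1.3 kcal/mol in the conductor-like model of acetonitrile, a move of 1.5 kcal/mol.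

For the 533 pairs counted in this class, which 315 reactions make up, a barrier's move has a median size of 1.2 kcal/mol, a gap's move one of 0.5 kcal/mol, and eight of ten gaps move by no more than 0.9 kcal/mol; where the gap is called in the gas phase, in 344 pairs, the order holds in the conductor-like model of acetonitrile in 308, turns in none and is too close to call in 36; this pair is among those counted.

Where a further pair of the class comes in, the gap in the conductor-like model of acetonitrile is usually found within 0.9 kcal/mol of the gap in the gas phase; the barriers themselves move at least twice as far: 1.2 kcal/mol in the median against 0.5 kcal/mol; how true the continuum model is lies outside these numbers.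

This pair's own move of the gap, 1.5 kcal/mol, lies beyond the 0.9 kcal/mol of eight in ten; too close to call in the gas phase, the pair's order is called in the conductor-like model of acetonitrile: the trifluoromethyl member has the lower barrier.

How often such an estimate holds was counted on some computed cases of the class; for further cases it may hold less often.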